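`O=C[C:9]([CH:4]=[CH2:8])=[CH2:2].C[C:5](c1ccco1)=[S:3]`

The ring in which the bonds change runs through six reacting atoms, C2, C9, C4, C8, C5 and S3, all labelled in the reaction as drawn: `O=C[C:9]([CH:4]=[CH2:8])=[CH2:2].C[C:5](c1ccco1)=[S:3]>>C[C@:5]1(c2ccco2)[CH2:8][CH:4]=[C:9](C=O)[CH2:2][S:3]1`.

The step drawn here, read from left to right, is a hetero-Diels-Alder reaction of a diene with a thiocarbonyl compound.

On the left stand two molecules. The diene joins C2, C9, C4 and C8 in an open chain, drawn with double bonds at C9-C2 and C8-C4. C2 and C8 are its methylene ends, and the inner atom C9 bears a formyl group. The thiocarbonyl compound is a thioketone with its double bond between C5 and S3, and C5 bears a methyl group and a furan ring. On the right stands one molecule, a six-membered ring containing sulfur. Two bonds are new on this side: C8-C5 joins one methylene end of the diene to the thiocarbonyl carbon, and C2-S3 joins the other methylene end to sulfur. C9-C2 drops to a single bond, C8-C4 drops to a single bond, and C5-S3 drops to a single bond. C4-C9 rises to a double bond, and the formyl group stands on its C9 end. C5 is a stereocentre in the product, drawn with one configuration.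

The level is B3LYP-D3(BJ)/def2-SVP in the gas phase, for geometries and harmonic frequencies too; throughout this class two molecules become one; for both reaction energies the reactant side's energy is taken off the product side's: a difference between the separate, relaxed molecules of the two sides. In electronic energy the reaction energy is -36.6 kcal/mol, with zero-point energy -32.7 kcal/mol: this step's correction comes to +3.9 kcal/mol. Zero-point energy is what vibrations hold even at absolute zero, and the correction is its change from the reactant side to the product side; one molecule made from two has more vibrations than the two had together. Whatever the class, over 30,156 computed steps in which two molecules become one, the largest with 28 non-hydrogen atoms, +4.5 kcal/mol is the median correction, and from +3.4 kcal/mol to +5.6 kcal/mol lie four in five; without a class to go by, the rule by the count of molecules gives the estimate: the electronic reaction energy plus 4.5 kcal/mol, with a margin of 1.1 kcal/mol. That margin comes from the classes counted, most of them cycloadditions, and holds less often outside them. Within the class, over 160 counted steps, the correction has its median at +3.9 kcal/mol; +3.1 kcal/mol to +4.7 kcal/mol holds four of five; this step's own correction lies inside that range. The class's own rule puts the reaction energy with zero-point energy of a further step of the class at its electronic reaction energy plus 3.9 kcal/mol, margin 0.8 kcal/mol, that range's farthest reach from its median, which covers at least four in five of the counted steps; what the margin covers is the correction's spread, not the error of a reaction energy. On this step the rule by the count of molecules gives -32.1 kcal/mol against -32.7 kcal/mol computed: 0.6 kcal/mol apart, inside the count's margin of 1.1 kcal/mol. The class's rule on this step: -36.6 kcal/mol plus 3.9 kcal/mol gives -32.7 kcal/mol, which is the computed value to the tenth; on this step the class's rule is the closer of the two.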